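Study note to self, one step: `CC(C)(C)[C:9]#[N+:5][CH2-:1].CC(=O)[C:6]#[CH:8]>>CC(=O)[C:6]1=[CH:8][CH2:1][N:5]=[C:9]1C(C)(C)C`.

The forecaster thought of the terminal carbon C1 as the nucleophilic end of the ylide (probably a mistake, as in a simple nitrile ylide that end is usually the nitrile carbon, here C9), and it reasoned that the terminal alkyne carbon C8 should take that attack in a conjugate sense. The step drawn here, read from left to right, is a 1,3-dipolar cycloaddition of a nitrile ylide to an alkyne. Partner A is `[CH2-:1][N+:5]#[C:9]C(C)(C)C`, which bears C1, N5 and C9, and partner B is `[CH:8]#[C:6]C(C)=O`, which bears C6 and C8.

Reading the drawing on my own now. C1 is a methylene end joined to N5, and N5 is joined to C9 by a triple bond as drawn. N5 carries the formal plus and C1 the formal minus. C9 bears the tert-butyl group. In the other molecule, C6 bears the acetyl group and C8 carries the terminal hydrogen. Two bonds form, C1-C8 and C9-C6. C6-C8 is drawn triple on the left and double on the right. On the right, N5 is doubly bonded to C9, and C1 is a methylene between N5 and C8. The product as drawn holds a ring of five atoms.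

Back to the forecast. The forecaster reasoned that C6 would become a carbanion-like site once C8 was attacked. It expected C9 to close the ring onto that site. The forecaster judged the dipole to be electron-rich and the alkyne electron-poor. It reasoned that the orbital gap should be small and the barrier low. The forecaster expected C1-C8 to be the short contact at the transition state, driven by what it took to be the nucleophilic carbon. It expected C9-C6 to be the long contact, since the tert-butyl group and the weak electrophilicity of C9 should delay the approach to the acetyl-bearing carbon. The forecaster reasoned that a low barrier and a strongly exothermic ring closure should leave the transition state resembling the reactants, and it concluded that the transition state would be early.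

Now the calculation, with energies to start, and the convention noted once: unless something else is named, an energy here is an electronic energy at ωB97M-V/def2-TZVP on geometries from B3LYP-D3(BJ)/def2-SVP in the gas phase and a barrier is counted from the separated molecules. Across the whole step, the calculation gives a reaction energy of -98.4 kcal/mol at ωB97M-V/def2-TZVP//B3LYP-D3(BJ)/def2-SVP in the gas phase, in electronic energy, between the separate, relaxed molecules of the two sides. For the climb, it gives a 5.5 kcal/mol barrier at ωB97M-V/def2-TZVP//B3LYP-D3(BJ)/def2-SVP in the gas phase, in electronic energy, above the complex of the two partners. Next to that stands a -0.7 kcal/mol barrier at ωB97M-V/def2-TZVP//B3LYP-D3(BJ)/def2-SVP in the gas phase, in electronic energy, above the separated molecules. The blind forecast of 9.0 kcal/mol for the barrier in electronic energy above the separated molecules at ωB97M-V/def2-TZVP//B3LYP-D3(BJ)/def2-SVP in the gas phase came out 9.7 kcal/mol too high. The minus sign means that the saddle point lies below the separated molecules, which first bind to a complex 6.2 kcal/mol below them.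

Geometry next, one new bond at a time. The computed geometry has a C9-C6 distance of 1.51 Å at the product end of the path and a C9-C6 distance of 2.62 Å at the transition state. The forecast of 2.80 Å for C9-C6 came out 0.18 Å too long. For the other new bond, the same geometry search gives a C1-C8 distance of 1.49 Å at the product end of the path and a C1-C8 distance of 2.41 Å at the transition state. The forecast of 2.22 Å for C1-C8 came out 0.19 Å too short.

Reaching that geometry has its price, so I note it per partner. Reshaping partner A costs an electronic distortion energy of partner A of 8.3 kcal/mol at B3LYP-D3(BJ)/def2-SVP in the gas phase. For partner B the figure is an electronic distortion energy of partner B of 4.3 kcal/mol at B3LYP-D3(BJ)/def2-SVP in the gas phase. Against these stands an electronic interaction energy of -17.1 kcal/mol between the two distorted partners at the transition state at B3LYP-D3(BJ)/def2-SVP in the gas phase.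

A reminder for later reading: the bond orders are of Wiberg's kind, in the IAO basis and the charges are IAO charges, at B3LYP-D3(BJ)/def2-SVP. Charge moves between the partners on the way up. Partner A has given up 0.20 e of charge at the transition state, and partner B has taken up 0.20 e of charge at the transition state.

Now the bonds themselves. The calculation has C1-C8 with a bond order of 0.23 at the transition state and C9-C6 with a bond order of 0.12. Of the bonds already drawn in the partners, the structure has C6-C8 with a bond order of 2.61 and C1-N5 with a bond order of 1.43. The path has a single stage, and along the path C1-C8 changes before C9-C6. C1-C8 stands at 21% of its change in bond order at the transition state, and C9-C6 stands at 11% of its change in bond order. The two forming bonds have made 16% of their change in bond order on average. On the look of the structure as a whole, the blind forecast that the transition state would be early holds: this is an early transition state.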